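What did the forecaster have to go on? It could see two structures and the bonds that change between them, and it could see nothing of any calculation. The step as drawn is `C[C:8](=[CH2:1])[O:3][CH2:5][C:4]#[C:2]c1ccc([N+](=O)[O-])cc1>>C[C:8]([CH2:1][C:2](c1ccc([N+](=O)[O-])cc1)=[C:4]=[CH2:5])=[O:3]`. What can be read off it? On the left, C8 carries a methyl group and the methylene C1, and O3 links C8 to C5. C5 is bonded to C4, and C4 is triple-bonded to C2, which carries the nitrophenyl ring. On the right, C1-C2 has formed and O3-C5 is lost, C8-O3 is drawn double, C1-C8 is drawn single, and C4-C2 and C5-C4 are the two double bonds of the allene. As drawn, from left to right, this step is a propargyl Claisen-type [3,3]-sigmatropic rearrangement to an allene.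

The forecaster thought that the methyl group on C8 would stabilize positive character there as the carbon-oxygen bond stretched. It reasoned that the nitrophenyl ring on C2 should lower the barrier by stabilizing negative character on the approach of C1. The forecaster judged that allene formation would keep the barrier from dropping dramatically. It pictured C1-C2 as the longer of the two partial bonds at the transition state. It concluded that the transition state would be central.

Each of these claims needs its own test. Is there a saddle point between the two structures? The calculation finds one, with a single imaginary frequency of 522i cm-1. In that motion, C1-C2 makes up 44% of the stretching of the two forming and breaking bonds in the imaginary mode, and O3-C5 makes up 56% of the stretching of the two forming and breaking bonds in the imaginary mode.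

How long is the forming bond, and against what should it be measured? The product gives the reference, with C1-C2 at 1.52 Å at the product end of the path. The optimised structure places C1-C2 at 2.12 Å at the transition state. The forecast of 2.20 Å for C1-C2 proved 0.08 Å too long, which counts as a hit.

The breaking bond needs the same two values. The path starts with O3-C5 at 1.42 Å at the reactant end of the path, and next comes O3-C5 at 1.74 Å at the transition state. The forecast of 1.98 Å for O3-C5 proved 0.24 Å too long.

A length alone leaves the electrons out of account, and bond orders come next. Bond orders are Wiberg bond orders in the IAO basis and charges are IAO charges, at B3LYP-D3(BJ)/def2-SVP. The two drawn bonds come out as C1-C2 with a bond order of 0.39 at the transition state and O3-C5 with a bond order of 0.56. Around C8 stand C8-O3 with a bond order of 1.32 and C1-C8 with a bond order of 1.45. Around C4 stand C5-C4 with a bond order of 1.35 and C4-C2 with a bond order of 2.27.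

What do those values amount to for the two reacting bonds? C1-C2 has made 39% of its change in bond order, and O3-C5 has made 41% of its change in bond order. The two forming and breaking bonds have made 40% of their change in bond order on average, with a synchronicity of 0.98 at the transition state. O3-C5 and C1-C2 are about equally far along at the transition state, and along the path the bonds change in one stage. That leaves the position of the saddle point: the blind forecast that the transition state would be central holds: the saddle point is central.

How high is the climb, and what does the step release? What follows is electronic energy at ωB97M-V/def2-TZVP on geometries from B3LYP-D3(BJ)/def2-SVP in the gas phase, with each barrier counted from the minimum at the reactant end of the path, wherever nothing else is named. Between the two ends, the calculation has a reaction energy of -24.1 kcal/mol in electronic energy between the minima at the two ends of the path at ωB97M-V/def2-TZVP//B3LYP-D3(BJ)/def2-SVP in the gas phase.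

Can a surrounding medium move the barrier? Two checks at opposite ends of the menu of media will do. Going from the gas phase to a conductor-like polarizable continuum model of acetonitrile at B3LYP-D3(BJ)/def2-SVP, in electronic energy, moves the barrier, counted from the reactant at its lowest located minimum, by 0.5 kcal/mol: the two values count as about the same. Going from the gas phase to the SMD (solvation model based on density) continuum model of toluene at B3LYP-D3(BJ)/def2-SVP, in electronic energy, moves the barrier, counted from the reactant at its lowest located minimum, by 0.0 kcal/mol: the two values count as about the same.

And how much hangs on the choice of functional? Keeping the structures of the saddle point and of the minima on both sides as B3LYP-D3(BJ)/def2-SVP gave them, the barrier in electronic energy above the minimum at the reactant end of the path in the gas phase is 25.6 kcal/mol at B3LYP-D3(BJ)/def2-SVP, 29.7 kcal/mol at M06-2X/6-31G(d), 25.7 kcal/mol at PBE0-D3(BJ)/def2-TZVP, 30.7 kcal/mol at ωB97X-D/def2-SVP and 29.8 kcal/mol at ωB97M-V/def2-TZVP. The blind forecast of 27.0 kcal/mol for the barrier in electronic energy above the minimum at the reactant end of the path at ωB97M-V/def2-TZVP//B3LYP-D3(BJ)/def2-SVP in the gas phase proved 2.8 kcal/mol too low.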